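How high is the barrier for opening this ring, and is there just one number for it?

Look at the drawing before anything else: `CO[C@H:2]1[C:4](=O)[CH:5]=[C:9]1C>>CO/[CH:2]=[C:9](/C)[CH:5]=[C:4]=O`. The reactant holds a four-membered ring. C2 carries a methoxy group and a hydrogen, C4 is the carbonyl carbon, C5 carries a hydrogen, and C9 carries the methyl group. Reading across the arrow, C4-C2 breaks. C4-C5 rises to a double bond, C9-C2 rises to a double bond, and C5-C9 drops to a single bond.

As drawn, from left to right, this step is an electrocyclic ring opening of a cyclobutenone to a vinylketene.

Before any numbers, consider what someone who saw only the structures would say. The forecaster reasoned that opening the small ring would keep the barrier down. The forecaster reasoned that the lone pair of the methoxy group would help C2 as the bond breaks, and that this help would be greatest with outward rotation. The forecaster argued that the drawn product places the methoxy group on the inward path, which would add to the barrier. For the overall energy, the forecaster judged the ketene less stable than the cyclic ketone, so it expected this to offset the gain from opening the ring. The forecaster concluded that the product would lie above the reactant.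

Now we can turn to the calculation. What follows is electronic energy at ωB97M-V/def2-TZVP on geometries from B3LYP-D3(BJ)/def2-SVP in the gas phase wherever nothing else is named, with each barrier counted from the reactant at its lowest located minimum. For this saddle point the calculation gives a 38.4 kcal/mol barrier in electronic energy above the reactant at its lowest located minimum at ωB97M-V/def2-TZVP//B3LYP-D3(BJ)/def2-SVP in the gas phase. On the height of the climb, the blind forecast of 33.0 kcal/mol for the barrier in electronic energy above the reactant at its lowest located minimum at ωB97M-V/def2-TZVP//B3LYP-D3(BJ)/def2-SVP in the gas phase lies 5.4 kcal/mol under the calculated value.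

That answers the first half of your question, so take the second half next, beginning with the starting point of the count. A second starting point is available, and with it the same saddle point carries a 36.4 kcal/mol barrier in electronic energy above the minimum at the reactant end of the path at ωB97M-V/def2-TZVP//B3LYP-D3(BJ)/def2-SVP in the gas phase.

The level of theory offers further numbers for this one saddle point. Keeping the structures of the saddle point and of the minima on both sides as B3LYP-D3(BJ)/def2-SVP gave them, the barrier in electronic energy above the reactant at its lowest located minimum in the gas phase is 35.8 kcal/mol at B3LYP-D3(BJ)/def2-SVP, 34.3 kcal/mol at B3LYP-D3(BJ)/def2-TZVP, 40.7 kcal/mol at ωB97X-D/def2-SVP, 39.2 kcal/mol at ωB97X-D/def2-TZVP and 38.4 kcal/mol at ωB97M-V/def2-TZVP.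

Each shift can also be taken against the level that supplied the geometries. Staying with one functional, going from B3LYP-D3(BJ)/def2-SVP to B3LYP-D3(BJ)/def2-TZVP//B3LYP-D3(BJ)/def2-SVP, in electronic energy in the gas phase, lowers the barrier, counted from the reactant at its lowest located minimum, by 1.5 kcal/mol. Swapping the functional, going from B3LYP-D3(BJ)/def2-SVP to ωB97X-D/def2-SVP//B3LYP-D3(BJ)/def2-SVP, in electronic energy in the gas phase, raises the barrier, counted from the reactant at its lowest located minimum, by 4.9 kcal/mol. Swapping the basis as well, going from B3LYP-D3(BJ)/def2-SVP to ωB97X-D/def2-TZVP//B3LYP-D3(BJ)/def2-SVP, in electronic energy in the gas phase, raises the barrier, counted from the reactant at its lowest located minimum, by 3.4 kcal/mol.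

Last comes where the step leads. The path has a reaction energy of -4.2 kcal/mol in electronic energy between the minima at the two ends of the path at ωB97M-V/def2-TZVP//B3LYP-D3(BJ)/def2-SVP in the gas phase. It also has a reaction energy of -7.9 kcal/mol in electronic energy between the minima at the two ends of the path at B3LYP-D3(BJ)/def2-SVP in the gas phase. The two sides have a reaction energy of -2.1 kcal/mol in electronic energy between the separate, relaxed molecules of the two sides at ωB97M-V/def2-TZVP//B3LYP-D3(BJ)/def2-SVP in the gas phase. The blind forecast of 5.0 kcal/mol for the reaction energy in electronic energy between the separate, relaxed molecules of the two sides at ωB97M-V/def2-TZVP//B3LYP-D3(BJ)/def2-SVP in the gas phase lies 7.1 kcal/mol over the calculated value.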